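`COC(=O)[C:6]1=[C:3](C(F)(F)F)[N:1](C)[C:8](=[O:4])[C:9]1=O>>COC(=O)[C:6](/[C:3](C(F)(F)F)=[N:1]/C)=[C:9]=O.[C-:8]#[O+:4]`

`COC(=O)[C:6]1=[C:3](c2ccc(Cl)cc2)[N:1](C)[C:8](=[O:4])[C:9]1=[O:2]>>COC(=O)[C:6](/[C:3](c1ccc(Cl)cc1)=[N:1]/C)=[C:9]=[O:2].[C-:8]#[O+:4]`

The two reactions drawn here belong to one class: read from left to right, each is a loss of carbon monoxide from a pyrrole-2,3-dione to an imidoylketene.

One swap separates the two drawings: the trifluoromethyl member has a trifluoromethyl group on C3, and the 4-chlorophenyl member has a 4-chlorophenyl group on that same atom. Everything else is identical, so one description covers both. The reactant is a five-membered ring with one nitrogen and four carbons. Going round it: N1 carries a methyl group, C8 is a carbonyl carbon bearing O4, C9 is a second carbonyl carbon, C6 carries the methyl ester group, and C3 links C6 back to N1, with a double bond between C6 and C3.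

Two ring bonds break, N1-C8 and C8-C9, and no new pair of atoms gets joined. That cuts C8 out of the ring with O4 attached, and the ring opens. C8-O4 ends up as the triple bond of carbon monoxide. N1-C3 rises to a double bond, which gives the imine unit. C6-C3 drops to a single bond. C9-C6 rises to a double bond, which gives the ketene unit.

Where the swapped group sits: on C3, the atom next to N1, and N1 is the ring atom that loses its bond to C8. C3 keeps its three neighbours, and its bonds to N1 and C6 both change order. Products in each member: an open-chain imidoylketene with the swapped group on C3, now the imine carbon, plus one molecule of carbon monoxide.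

At 1.0 kcal/mol or less a gap counts as too close to call; both levels are asked on one set of geometries, optimised at B3LYP-D3(BJ)/def2-SVP; both members' barriers are counted from the reactant at its lowest located minimum; every barrier below is an electronic energy in the gas phase.

The barriers at B3LYP/def2-SVP are 43.8 kcal/mol for the trifluoromethyl member and 46.6 kcal/mol for the 4-chlorophenyl member: the trifluoromethyl member has the lower one, by 2.8 kcal/mol.

The trifluoromethyl member comes to a barrier of 43.3 kcal/mol at B3LYP-D3(BJ)/def2-SVP, the 4-chlorophenyl member to one of 45.8 kcal/mol, a gap of 2.5 kcal/mol with the trifluoromethyl member as the lower.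

The trifluoromethyl member's barrier moves by -0.5 kcal/mol from B3LYP/def2-SVP to B3LYP-D3(BJ)/def2-SVP, the 4-chlorophenyl member's by -0.8 kcal/mol: the gap (the 4-chlorophenyl member's barrier less the trifluoromethyl member's) goes from +2.8 kcal/mol to +2.5 kcal/mol and so moves by 0.3 kcal/mol.

Over 202 counted pairs, made of 139 reactions of this class, the same change of level moves a barrier by 0.6 kcal/mol in the median and a pair's gap by 0.2 kcal/mol, sizes without sign; eight of ten gaps move by 0.3 kcal/mol or less; counted over the 143 pairs whose gap is called at B3LYP/def2-SVP: the same order at B3LYP-D3(BJ)/def2-SVP in 136, the other order in none, too close to call in 7; this pair is one of those counted.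

As for a further pair of this class, the gap at B3LYP-D3(BJ)/def2-SVP is usually found within 0.3 kcal/mol of the gap at B3LYP/def2-SVP; the barriers themselves move at least twice as far: 0.6 kcal/mol in the median against 0.2 kcal/mol; these numbers are on the change of level alone, not on how true either level is.

For this pair the gap's move is 0.3 kcal/mol: within the 0.3 kcal/mol of eight in ten; and the order stands: the lower barrier is the trifluoromethyl member's at B3LYP/def2-SVP and at B3LYP-D3(BJ)/def2-SVP.

How often such an estimate holds was counted on some computed cases of the class; for further cases it may hold less often.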